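`C/[C:8]([OH:6])=[C:4](\N)[CH:5]=O`

Notes to self on a four-atom ring. At the saddle point the reacting atoms C8, C4, C5 and O6 form a ring of four, and every bond that changes lies in it. The starting molecule is `C/[C:8]([OH:6])=[C:4](\N)[CH:5]=O`. C8 carries a methyl group and the hydroxyl oxygen O6; C4 carries the amino group and the formyl carbon C5; C8 and C4 are joined by a double bond. The products are `C[C:8]#[C:4]N` and `O=[CH:5][OH:6]`.

Reading the change off the drawings: C5-O6 forms, which hands the hydroxyl group over to the formyl carbon. C4-C5 breaks and C8-O6 breaks, so the formyl carbon and the hydroxyl group leave as one molecule. What remains is the C8-C4 unit, drawn double on the left and triple on the right, still holding its methyl and amino groups. One new bond, two broken bonds, all in the same step.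

The geometries of the saddle point and of the minima on both sides were optimised at B3LYP-D3(BJ)/def2-SVP in the gas phase. The other levels are single points on those structures.

Questions to keep open while reading on. How high is the barrier for squeezing this exchange through the ring? What does each of the other levels make of the same saddle point? How big is each shift against the geometry's own level?

Convention before any energy: energies are given in electronic energy at B3LYP-D3(BJ)/def2-SVP in the gas phase, unless something else is named, and a barrier is counted from the minimum at the reactant end of the path.

Barriers, then: with the saddle point and the minima on both sides kept as optimised at B3LYP-D3(BJ)/def2-SVP, the barrier in electronic energy above the minimum at the reactant end of the path in the gas phase comes to 78.2 kcal/mol at B3LYP-D3(BJ)/def2-SVP, 77.7 kcal/mol at B3LYP/def2-SVP and 81.1 kcal/mol at M06-2X/def2-TZVP.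

Reaction energies get their own paragraph. At the geometry's own level the calculation gives a reaction energy of 24.2 kcal/mol in electronic energy between the minima at the two ends of the path at B3LYP-D3(BJ)/def2-SVP in the gas phase. The single points yield a reaction energy of 22.7 kcal/mol in electronic energy between the minima at the two ends of the path at B3LYP/def2-SVP//B3LYP-D3(BJ)/def2-SVP in the gas phase. Next comes a reaction energy of 20.4 kcal/mol in electronic energy between the minima at the two ends of the path at M06-2X/def2-TZVP//B3LYP-D3(BJ)/def2-SVP in the gas phase.

Now the shifts, same order of levels. For the barrier, going from B3LYP-D3(BJ)/def2-SVP to B3LYP/def2-SVP//B3LYP-D3(BJ)/def2-SVP, in electronic energy in the gas phase, moves the barrier, counted from the minimum at the reactant end of the path, by 0.5 kcal/mol, which counts as about the same. Then, going from B3LYP-D3(BJ)/def2-SVP to M06-2X/def2-TZVP//B3LYP-D3(BJ)/def2-SVP, in electronic energy in the gas phase, raises the barrier, counted from the minimum at the reactant end of the path, by 2.9 kcal/mol.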